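An acetyl group on one alkyne carbon, a trimethylsilyl group on the other, two chlorines on the carbene carbon, all read straight off the drawing: `[Cl:6][C:9][Cl:8].CC(=O)[C:3]#[C:5][Si](C)(C)C>>CC(=O)[C:3]1=[C:5]([Si](C)(C)C)[C@@:9]1([Cl:6])[Cl:8]`.

The step drawn here, read from left to right, is an addition of a singlet carbene to an alkyne (a cyclopropene forms).

Left side, two molecules. `[Cl:6][C:9][Cl:8]` is dichlorocarbene: C9 with Cl6 and Cl8 and nothing else, two bonds in all, no formal charge. `CC(=O)[C:3]#[C:5][Si](C)(C)C` is an alkynyl ketone. Its triple bond runs between C3 and C5; C3 is the carbon joined to the carbonyl carbon, C5 the one joined to silicon, and neither has a hydrogen. Silicon carries three methyl groups.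

Right side, one molecule, `CC(=O)[C:3]1=[C:5]([Si](C)(C)C)[C:9]1([Cl:6])[Cl:8]`, with every atom of both reactants in it. Two bonds are new, C9-C3 and C9-C5, and they close a three-membered ring of C3, C5 and C9. No bond is gone as drawn. C3-C5 is a triple bond on the left and a double bond on the right, inside the ring. C9 has four bonds on the right, two to ring carbons and two to chlorine. C9-C3 ends at the acetyl-bearing carbon, C9-C5 at the silicon-bearing one.

The geometries come from B3LYP-D3(BJ)/def2-SVP and stay the same at both levels; electronic energies in the gas phase are used throughout; a reaction energy is the difference between the separate, relaxed molecules of the two sides. From M06-2X/def2-TZVP to ωB97M-V/def2-TZVP this step's reaction energy goes from -67.6 kcal/mol to -65.4 kcal/mol; the shift is +2.2 kcal/mol. Over 239 counted steps of this class, the shift has its median at +2.7 kcal/mol; +1.9 kcal/mol to +3.4 kcal/mol holds eight of ten; this step, one of those counted, lies inside that span. For a further step of this class, the estimate of the reaction energy at ωB97M-V/def2-TZVP is the value at M06-2X/def2-TZVP plus 2.7 kcal/mol, allowing 0.8 kcal/mol (how far the span above reaches from its median); what the margin covers is the shift's spread among the counted steps, not the error of either level. On this step: -67.6 kcal/mol plus 2.7 kcal/mol gives -64.9 kcal/mol; the calculation at ωB97M-V/def2-TZVP has -65.4 kcal/mol, 0.5 kcal/mol away, inside the margin.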